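`C1[C@@H]2[C@H]1[CH2:6][O:5]/[C:4]2=[N:1]\[H]`

I start with the bonds. H1-H6 forms. C6-H6 breaks, C4-O5 breaks, N1-H1 breaks. That is one new bond and three broken ones, all in the same step.

Here is the reactant with its labels: `C1[C@@H]2[C@H]1[CH2:6][O:5]/[C:4]2=[N:1]\[H]`. N1 carries H1 and is double-bonded to C4. C4 is joined to O5, O5 to C6, and C6 carries H6. A cyclopropane is fused to the ring that holds C4, O5 and C6, and I leave it alone; none of its bonds is on my list.

Now I walk round the reacting atoms: H1, N1, C4, O5, C6, H6, and back to H1. At the saddle point these form a ring of six atoms. The two hydrogens leave as `[H][H]`. What stays is `[N:1]#[C:4][C@@H]1C[C@@H]1[CH:6]=[O:5]`. In it N1-C4 rises to a triple bond, the cyano group. O5-C6 rises to a double bond, the aldehyde group. The oxygen ring is opened; the cyclopropane now carries both groups.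

The saddle point and the minima on both sides were optimised at B3LYP-D3(BJ)/def2-SVP. The other two levels are single points on those geometries.

My questions are plain. How high is the barrier at the geometry's own level? What does each of the other two levels do to it?

I fix the convention before any energy: what follows is electronic energy at B3LYP-D3(BJ)/def2-SVP in the gas phase wherever nothing else is named, with each barrier counted from the minimum at the reactant end of the path.

I take the shifts one level at a time. Going from B3LYP-D3(BJ)/def2-SVP to M06-2X/def2-TZVP//B3LYP-D3(BJ)/def2-SVP, in electronic energy in the gas phase, raises the barrier, counted from the minimum at the reactant end of the path, by 5.5 kcal/mol. Next level: going from B3LYP-D3(BJ)/def2-SVP to ωB97M-V/def2-TZVP//B3LYP-D3(BJ)/def2-SVP, in electronic energy in the gas phase, raises the barrier, counted from the minimum at the reactant end of the path, by 5.6 kcal/mol.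

Now the barriers themselves, in the same order of levels: on the geometries optimised at B3LYP-D3(BJ)/def2-SVP, the saddle point's and those of the minima on both sides, the barrier in electronic energy above the minimum at the reactant end of the path in the gas phase comes to 90.4 kcal/mol at B3LYP-D3(BJ)/def2-SVP, 95.9 kcal/mol at M06-2X/def2-TZVP and 96.0 kcal/mol at ωB97M-V/def2-TZVP.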